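Which groups sit at the reacting atoms of `FC(F)(F)c1cccc(/[CH:9]=[CH:2]/[O:4][CH2:5][C:8]#[CH:7])c1>>FC(F)(F)c1cccc([C@H:9]([CH:7]=[C:8]=[CH2:5])[CH:2]=[O:4])c1`?

As drawn, from left to right, this step is a propargyl Claisen-type [3,3]-sigmatropic rearrangement to an allene.

On the reactant side, C9 carries one hydrogen and a benzene ring, which has a trifluoromethyl group in the meta position. C9 is doubly bonded to C2, and across that bond the ring and O4 are drawn trans. C2 carries one hydrogen and O4. O4 links C2 to C5, a methylene carbon. C5 bears the alkyne unit of C8 and C7, and C7 ends the chain with one hydrogen. The molecule is an enol ether with a propargyl group on its oxygen.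

What stands on the product side? The molecule is an aldehyde and an allene at once, and both groups sit on C9. C9 has four different groups: one hydrogen, the benzene ring, C2 and C7. The drawing gives this carbon one defined configuration. C2 is the aldehyde carbon, with its hydrogen and with O4 as the carbonyl oxygen. C7, with one hydrogen, is one end of the allene; C5, a methylene carbon, is the other, and C8 stands between them.

Which bonds are new, and which are gone? C9-C7 forms, a new bond between the two ends of the six-atom chain through O4. O4-C5 breaks. C2-O4 rises to a double bond, and C9-C2 drops to a single bond. C5-C8 rises to a double bond. C8-C7 is triple on the reactant side and double on the product side.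

A reaction energy is the difference between the reactant and the product, each at its lowest located minimum; the geometries come from B3LYP-D3(BJ)/def2-SVP and stay the same at both levels; all energies are electronic energies in the gas phase.

This step's reaction energy reads -15.8 kcal/mol at M06-2X/def2-TZVP and -19.5 kcal/mol at ωB97M-V/def2-TZVP; the shift is -3.7 kcal/mol.

For this class (197 counted steps), the median shift is -3.1 kcal/mol, with eight of ten between -3.8 kcal/mol and -2.7 kcal/mol; this step, one of those counted, lies inside that span.

With a further step of this class in hand, the reaction energy at ωB97M-V/def2-TZVP is estimated as the one at M06-2X/def2-TZVP less 3.1 kcal/mol, allowing 0.7 kcal/mol (how far the span above reaches from its median); it is the shift's spread that the margin measures: how near either level comes to the true value is another matter.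

Applied to this step, the rule turns -15.8 kcal/mol into -18.9 kcal/mol (less 3.1 kcal/mol); at ωB97M-V/def2-TZVP the calculation gives -19.5 kcal/mol, 0.6 kcal/mol away, inside the margin.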